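A: Look at the groups on the reacting atoms in `c1ccc2c(nc(c(c2-c2cccs2)[C@@H]([C:2](=O)[O-:7])OC(C)(C)C)C)c1.[Br:8][CH2:5]C=C>>[C:2](=O)([C@H](c1c(c2ccccc2nc1C)-c1cccs1)OC(C)(C)C)[O:7][CH2:5]C=C.[Br-:8]`. In the substrate, O7 carries the negative charge and sits on C2, the carbon of a carboxylate. Next to C2 stands a carbon bearing a tert-butoxy group and a quinoline ring. That ring has a methyl group and a thiophene ring on the two positions flanking the point of attachment.

B: And the other partner?

A: In the allyl bromide, C5 is a methylene carbon holding Br8, with a vinyl group as its other neighbour.

B: What has to change between the two sides?

A: O7-C5 forms and C5-Br8 breaks, and bromide is the second product.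

What happens here is a substitution of halide by a carboxylate.

B: The open questions are how long O7-C5 and C5-Br8 are at the transition state, and how high the climb is. Take the geometry.

A: The optimised saddle point shows lengths of 2.07 Å for O7-C5 and 2.47 Å for C5-Br8 in the transition structure.

B: What are the reference values for those two bonds on either side?

A: For comparison, the calculation finds C5-Br8 at 1.98 Å at the path's reactant end and O7-C5 at 1.45 Å at the product end.

B: Can you put bonding numbers on those lengths?

A: Yes: here, the charges and the Wiberg bond orders were computed with GFN2-xTB. The saddle point carries an O7-C5 bond order of 0.28 in the transition state beside a C5-Br8 bond order of 0.48.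

B: O7 is also bonded to C2. What does that bond look like in the same structure?

A: The computed value there is a C2-O7 bond order of 1.43.

B: Which partner hands over charge?

A: The substrate has given up charge at the transition state, and the allyl bromide has taken up charge at the saddle point.

B: Now the energy. What are we counting in?

A: The source of both geometries and energies is a neural network potential, OrbMol v2.

Barriers start from the two partners' complex, as gas-phase electronic energy, except where stated.

B: And how high is this step?

A: The computation finds a barrier that comes to 14.1 kcal/mol. The barrier is that of a single starting conformer. The potential aims to copy ωB97M-V/def2-TZVPD.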